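`[BH3-:5][NH3+:4].COC(=O)C[N:3]=[C:1](C)C>>[BH2:5][NH2:4].COC(=O)C[NH:3][CH:1](C)C`

`[BH3-:5][NH3+:4].C[C:1](C)=[N:3]c1ccc(C#N)cc1>>[BH2:5][NH2:4].C[CH:1](C)[NH:3]c1ccc(C#N)cc1`

As drawn, from left to right, either reaction is a transfer of two hydrogens from an amine borane to an imine.

Both reactions start from the same amine borane: nitrogen N4 bonded to boron B5, each carrying three hydrogens, with N4 drawn with a plus charge and B5 with a minus charge. Both also use an imine of acetone: C1 carries two methyl groups and is double-bonded to N3. The bond changes are the same in each. The H4-N4 bond and the B5-H5 bond break; H4-N3 and H5-C1 form. The hydrogen from nitrogen ends up on the imine nitrogen, the hydrogen from boron ends up on the imine carbon, and C1-N3 drops to a single bond.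

The one group that is changed sits on N3, an atom that takes on a new bond in the reaction. In the (methoxycarbonyl)methyl member, N3 is bonded to a methylene carbon, and that carbon carries a methyl ester. In the 4-cyanophenyl member, N3 is bonded straight to a benzene ring, with a cyano group on the ring carbon opposite N3.

On the product side, the amine borane ends as an aminoborane, with B5 and N4 each holding two hydrogens, uncharged as drawn. The (methoxycarbonyl)methyl member gives an ester with an isopropylamino group on its methylene carbon; the 4-cyanophenyl member gives a benzonitrile with an isopropylamino group on the ring.

No structure is optimised anew for either level: the geometries are those of B3LYP-D3(BJ)/def2-SVP; all barriers here are electronic energies in the gas phase; gaps of 1.0 kcal/mol or less are left uncalled; the two barriers have one kind of zero: the separated molecules.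

The (methoxycarbonyl)methyl member comes to a barrier of 9.0 kcal/mol at M06-2X/def2-TZVP, the 4-cyanophenyl member to one of 12.6 kcal/mol; the (methoxycarbonyl)methyl member's is the lower by 3.6 kcal/mol.

At ωB97M-V/def2-TZVP one finds a barrier of 10.8 kcal/mol for the (methoxycarbonyl)methyl member and of 14.7 kcal/mol for the 4-cyanophenyl member: the two lie 3.9 kcal/mol apart, and the (methoxycarbonyl)methyl member has the lower barrier.

The barriers move by +1.8 kcal/mol for the (methoxycarbonyl)methyl member and by +2.1 kcal/mol for the 4-cyanophenyl member between M06-2X/def2-TZVP and ωB97M-V/def2-TZVP; the 4-cyanophenyl member's barrier less the (methoxycarbonyl)methyl member's makes a gap of +3.6 kcal/mol before the change and of +3.9 kcal/mol after, a move of 0.3 kcal/mol.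

Across 148 counted pairs of 122 reactions in this class, the same change of level moves a barrier by 1.8 kcal/mol in the median and a pair's gap by 0.3 kcal/mol, sizes without sign; eight of ten gaps move by 0.6 kcal/mol or less; counted over the 90 pairs whose gap is called at M06-2X/def2-TZVP: the same order at ωB97M-V/def2-TZVP in 80, the other order in none, too close to call in 10; this pair is one of those counted.

When a further pair of the class is taken up, the gap at ωB97M-V/def2-TZVP is estimated as the gap at M06-2X/def2-TZVP, plus or minus 0.6 kcal/mol in eight cases of ten; against a gap's 0.3 kcal/mol, a barrier's own median move is 1.8 kcal/mol: twice as much or more; how true either level is lies outside these numbers.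

The gap of this pair moves by 0.3 kcal/mol, which lies within the 0.6 kcal/mol of eight in ten; the order of the two holds, with the (methoxycarbonyl)methyl member the lower at M06-2X/def2-TZVP as at ωB97M-V/def2-TZVP.

How often such an estimate holds was counted on some computed cases of the class; for further cases it may hold less often.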